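In `N#CC[N:2]=[N+:4]=[N-:8].N#C[C:3]#[CH:9]>>N#CC[n:2]1[n:4][n:8][c:3](C#N)[cH:9]1`, two bonds have to be made, N2-C9 and N8-C3, and two further bonds, N4-N8 and C9-C3, are reduced in order.

As drawn, from left to right, this step is a 1,3-dipolar cycloaddition of an azide to an alkyne.

One reactant, `N#CC[N:2]=[N+:4]=[N-:8]`, is azidoacetonitrile. The three nitrogen atoms of its azide group form an unbranched chain, N2, N4, N8. N2 carries a methylene group, and that methylene group carries a cyano group. N4, the middle atom of the chain, bears a formal positive charge as drawn, and N8, the end atom, bears a formal negative charge and has no substituent. The other reactant, `[CH:9]#[C:3]C#N`, is propiolonitrile, an alkyne with two different ends: C3 carries a cyano group, and C9 carries a hydrogen atom.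

The two ends of the azide chain are the atoms that take up the new bonds. N2 bonds to C9, the carbon with the hydrogen atom, and N8 bonds to C3, the carbon with the cyano group. As drawn, N4-N8 is a double bond in the azide and C9-C3 is a triple bond in the alkyne; each stays in the product as a ring bond, and no bond breaks in this step.

New in the product, `N#CC[n:2]1[cH:9][c:3](C#N)[n:8][n:4]1`, is a five-membered ring of N2, N4, N8, C3 and C9, drawn with no formal charges. N2 bears the cyanomethyl group, C3 bears the cyano group, and C9 bears its hydrogen atom. C9 stands between N2 and C3 in the ring, so the two substituents sit one ring atom apart.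

Both barriers are electronic energies in the gas phase, counted from the separated molecules, on geometries from B3LYP-D3(BJ)/def2-SVP.

18.3 kcal/mol at B3LYP/def2-SVP, 13.4 kcal/mol at B3LYP-D3(BJ)/def2-SVP: this step's barrier moves by -4.9 kcal/mol between the two.

Its class, 125 steps computed alike, has a median of -6.6 kcal/mol for that change, with eight of ten from -8.0 kcal/mol to -5.2 kcal/mol: this step lies over the upper end of that span.

Add the class's median to a barrier at B3LYP/def2-SVP: in eight of ten or more of these steps the sum lay within 1.4 kcal/mol of the barrier at B3LYP-D3(BJ)/def2-SVP; on a next step of the class allow for as much.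

Tried on this step: 11.7 kcal/mol expected, 13.4 kcal/mol found at B3LYP-D3(BJ)/def2-SVP: off by 1.7 kcal/mol, outside the allowance.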